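Start with what you can read off the drawing: `c1ccc([C:3]#[N+:6][S-:7])cc1.COC(=O)O[CH:1]=[CH2:4]>>COC(=O)O[C@H:1]1[S:7][N:6]=[C:3](c2ccccc2)[CH2:4]1`. On the left, C3 carries a phenyl group and is bonded to N6, and N6 is bonded to S7. On the alkene, C1 carries the oxygen of a carbonate group, and its neighbour C4 is a bare methylene end. As drawn, from left to right, this step is a 1,3-dipolar cycloaddition of a nitrile sulfide to an alkene. Which bonds must change, then? Two new bonds form, C3-C4 and S7-C1, while C3-N6 drops from a triple to a double bond and C4-C1 drops to a single bond. The product holds a five-membered ring.

How high should the climb be? The forecaster reasoned that the sulfur-nitrogen linkage was weak and the dipole only marginally stable on its own. It expected a reactive dipole of this kind to face a low barrier. And how far down should the product lie? The forecaster reasoned that the dipole started high in energy. It expected the swap of two pi bonds for two sigma bonds to make the reaction strongly exothermic.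

Now you need a convention for the count. Energies are given in electronic energy at ωB97M-V/def2-TZVP//B3LYP-D3(BJ)/def2-SVP in the gas phase and a barrier is counted from the separated molecules, unless something else is named. How high is the saddle point, then? The calculation gives a barrier of 8.7 kcal/mol at ωB97M-V/def2-TZVP//B3LYP-D3(BJ)/def2-SVP in the gas phase, in electronic energy, above the separated molecules. The blind forecast of 9.0 kcal/mol for the barrier in electronic energy above the separated molecules at ωB97M-V/def2-TZVP//B3LYP-D3(BJ)/def2-SVP in the gas phase lies 0.3 kcal/mol over the calculated value and counts as a hit.

But where do you start counting? The same saddle point also stands at a barrier of 16.3 kcal/mol at ωB97M-V/def2-TZVP//B3LYP-D3(BJ)/def2-SVP in the gas phase, in electronic energy, above the complex of the two partners. How far apart do the two zeros lie? Counted from the complex of the two partners the barrier in electronic energy at B3LYP-D3(BJ)/def2-SVP in the gas phase is 10.4 kcal/mol higher than counted from the separated molecules. The depth of the complex is no sharp number here: in a double-zeta basis close partners borrow each other's basis functions, and that lowers both the complex and the transition state by a few kcal/mol against the separated molecules.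

Now hold the structures still and change the method. Keeping the structures of the saddle point and of the minima on both sides as B3LYP-D3(BJ)/def2-SVP gave them, the barrier in electronic energy above the separated molecules in the gas phase is 3.9 kcal/mol at B3LYP-D3(BJ)/def2-SVP, 4.2 kcal/mol at B3LYP-D3(BJ)/6-31G(d), 10.0 kcal/mol at M06-2X/def2-TZVP, 9.9 kcal/mol at ωB97X-D/6-311+G(d,p) and 8.7 kcal/mol at ωB97M-V/def2-TZVP. Stay with the same functional and change the basis: in electronic energy in the gas phase, the change from B3LYP-D3(BJ)/def2-SVP to B3LYP-D3(BJ)/6-31G(d)//B3LYP-D3(BJ)/def2-SVP moves the barrier, counted from the separated molecules, by 0.3 kcal/mol: the two values count as about the same. Then change functional and basis at once: in electronic energy in the gas phase, the change from B3LYP-D3(BJ)/def2-SVP to M06-2X/def2-TZVP//B3LYP-D3(BJ)/def2-SVP raises the barrier, counted from the separated molecules, by 6.1 kcal/mol. What about the third method? In electronic energy in the gas phase, the change from B3LYP-D3(BJ)/def2-SVP to ωB97X-D/6-311+G(d,p)//B3LYP-D3(BJ)/def2-SVP raises the barrier, counted from the separated molecules, by 6.0 kcal/mol.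

Finally, put a continuum around the molecules. With acetonitrile, the barrier, counted from the separated molecules, rises by 2.1 kcal/mol on the way from the gas phase into a conductor-like polarizable continuum model of acetonitrile, at B3LYP-D3(BJ)/def2-SVP, in electronic energy. The second model of that solvent tells you that the barrier, counted from the separated molecules, rises by 1.8 kcal/mol on the way from the gas phase into the SMD (solvation model based on density) continuum model of acetonitrile, at B3LYP-D3(BJ)/def2-SVP, in electronic energy. In the toluene pair, the barrier, counted from the separated molecules, rises by 1.2 kcal/mol on the way from the gas phase into a conductor-like polarizable continuum model of toluene, at B3LYP-D3(BJ)/def2-SVP, in electronic energy, and the barrier, counted from the separated molecules, rises by 1.5 kcal/mol on the way from the gas phase into the SMD (solvation model based on density) continuum model of toluene, at B3LYP-D3(BJ)/def2-SVP, in electronic energy.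

Where does the step lead? The step has a reaction energy of -53.8 kcal/mol at ωB97M-V/def2-TZVP//B3LYP-D3(BJ)/def2-SVP in the gas phase, in electronic energy, between the separate, relaxed molecules of the two sides. The blind forecast of -48.0 kcal/mol for the reaction energy in electronic energy between the separate, relaxed molecules of the two sides at ωB97M-V/def2-TZVP//B3LYP-D3(BJ)/def2-SVP in the gas phase lies 5.8 kcal/mol over the calculated value. The path shows a reaction energy of -46.2 kcal/mol at ωB97M-V/def2-TZVP//B3LYP-D3(BJ)/def2-SVP in the gas phase, in electronic energy, between the minima at the two ends of the path. The geometry's own method gives a reaction energy of -34.9 kcal/mol at B3LYP-D3(BJ)/def2-SVP in the gas phase, in electronic energy, between the minima at the two ends of the path.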